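Let us begin with what the drawing gives us. In `c1ccc(C/[CH:2]=[CH:4]/[O:8][CH2:6][CH:1]=[CH2:7])cc1` a benzyl group sits on C2, and C2 is double-bonded to C4. C4 carries O8, O8 is joined to the methylene carbon C6, and C6 is bonded to C1, which is double-bonded to the terminal carbon C7. The benzyl group is the only substituent on this chain, and C1 and C7 carry none.

Now we write out the change: `c1ccc(C/[CH:2]=[CH:4]/[O:8][CH2:6][CH:1]=[CH2:7])cc1>>c1ccc(C[C@@H:2]([CH2:7][CH:1]=[CH2:6])[CH:4]=[O:8])cc1`. C2-C7 forms and O8-C6 breaks. C4-O8 rises to a double bond, and C6-C1 rises to a double bond. C2-C4 drops to a single bond, and C1-C7 drops to a single bond. The product is `[CH2:6]=[CH:1][CH2:7][C@@H:2]([CH:4]=[O:8])Cc1ccccc1`, with a carbonyl group at C4 and a new stereocentre at C2. The reacting atoms C2, C4, O8, C6, C1 and C7 make a ring of six atoms at the transition state.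

Here is our fork. Both paths make and break exactly these bonds, and they go by different names: one is the boat path, the other the chair path.

From the structures, the forecaster pictured the two fragments staggered in the chair, with the benzyl group on C2 pointing away from the allyl part. In the boat the two fragments would lie over one another, with C4 and C1 close and the carbon-hydrogen bonds eclipsed. The forecaster reasoned that the benzyl group would also sit nearer the allyl unit in the boat. The forecaster argued that no ring would force the fragments to stack. The forecaster expected that the chair would have the lower barrier, and it judged that the benzyl group might add slightly to the gap.

Before we write down any energy, we agree on how to count: unless something else is named, an energy here is an electronic energy at ωB97M-V/def2-TZVP on geometries from B3LYP-D3(BJ)/def2-SVP in the gas phase, and a barrier is counted from the reactant at its lowest located minimum.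

Now the order of the two paths. The blind forecast that the chair path would have the lower barrier holds: the barrier in electronic energy above the reactant at its lowest located minimum at ωB97M-V/def2-TZVP//B3LYP-D3(BJ)/def2-SVP in the gas phase on the boat path, 37.1 kcal/mol, is higher than that on the chair path, 31.7 kcal/mol. Then the size of the separation: the blind forecast of 3.0 kcal/mol for the gap by which the chair path would lie below the other, both barriers taken in electronic energy above the reactant at its lowest located minimum at ωB97M-V/def2-TZVP//B3LYP-D3(BJ)/def2-SVP in the gas phase, came out 2.4 kcal/mol too small. The barrier in electronic energy above the reactant at its lowest located minimum at ωB97M-V/def2-TZVP//B3LYP-D3(BJ)/def2-SVP in the gas phase of the boat path lies 5.4 kcal/mol above that of the chair path. The chair path is favoured over the boat path, of the paths computed.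

What sets the two transition states apart? For the changes in bonding, the charges are IAO charges and the bond orders are of Wiberg's kind, in the IAO basis, at B3LYP-D3(BJ)/def2-SVP. The two paths are about the same in the mean share of their change in bond order that the two forming and breaking bonds have made, the charge on C2, the charge on O8, the charge on C6 and the charge on C7, all at the transition state. The transition state is central in both paths. The quantity that separates them here is the synchronicity: the synchronicity at the boat transition state, 0.64, is smaller than that at the chair transition state, 0.72.

Next we take the bond that breaks and the bond that forms. At the chair transition state, O8-C6 is further along than C2-C7; at the boat transition state, C2-C7 is less advanced than O8-C6.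

Both paths end in the same drawn structure, `C=CC[C@@H](C=O)Cc1ccccc1`. The reaction energy in electronic energy between the separate, relaxed molecules of the two sides at ωB97M-V/def2-TZVP//B3LYP-D3(BJ)/def2-SVP in the gas phase on the chair path, -18.7 kcal/mol, and that on the boat path, -18.7 kcal/mol, are about the same.

One last pair of barriers stands on our board. The barrier in electronic energy above the reactant at its lowest located minimum at B3LYP-D3(BJ)/def2-SVP in the gas phase on the boat path, 30.6 kcal/mol, is higher than that on the chair path, 26.1 kcal/mol.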